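Look at the structures with me. The forecaster thought at once of a small ring opening into an open chain. What is there to see? The reactant `C/C=[C:9]1\[O:7][N:1]=[CH:4]1` is a ring of four atoms: C9, O7, N1 and C4. C9 carries an ethylidene group outside the ring, O7 and N1 stand next to each other, and N1 is doubly bonded to C4. The product `CC=[C:9]=[CH:4][N:1]=[O:7]` has no ring at all.

Which bonds must change? One bond, C9-O7, breaks. In the drawings C4-C9 rises to a double bond, so that C9 becomes the middle carbon of an allene. C4-N1 drops to a single bond. N1-O7 rises to a double bond, and you are left with a nitroso group at the end of the chain.

How did the reasoning go from there? The forecaster reasoned that the small ring and its weakened carbon-oxygen bond should push the opening along. It thought that the allene carbon and the nitroso group of the product would cost energy. The forecaster concluded that the barrier should be of the size it judged typical for openings of such rings. For the geometry, the forecaster assumed a vinyl-ether kind of bond at the start, and it expected that bond to be stretched at the saddle point to where the rearrangement of the double bonds would be about midway. The forecaster judged that the transition state should therefore be central.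

Now to the calculation, geometry before energy. The optimised reactant has C9-O7 measuring 1.40 Å at the reactant end of the path. How long is this bond at the saddle point? There you find C9-O7 measuring 2.04 Å at the transition state. On that length, the forecast of 1.93 Å for C9-O7 is 0.11 Å shorter than the calculated value and counts as a hit.

How far along are the bonds? A word on definitions: bond orders are Wiberg bond orders in the IAO basis and charges are IAO charges, at B3LYP-D3(BJ)/def2-SVP. The breaking bond appears as C9-O7 with a bond order of 0.47 at the transition state, and C9-O7 stands at 58% of its change in bond order. Around the ring of four reacting atoms you meet C4-C9 with a bond order of 1.36, C4-N1 with a bond order of 1.44 and N1-O7 with a bond order of 1.44. In addition, along the path the bonds change in one stage. Where does that place the saddle point? The blind forecast that the transition state would be central holds: the transition state is central.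

What remains is the energy. The convention is this: barriers are counted from the minimum at the reactant end of the path; unless something else is named they are given in electronic energy, in the gas phase, at M06-2X/def2-TZVP//B3LYP-D3(BJ)/def2-SVP. Between the two ends, the calculation finds a reaction energy in electronic energy between the minima at the two ends of the path at M06-2X/def2-TZVP//B3LYP-D3(BJ)/def2-SVP in the gas phase that comes to 16.4 kcal/mol. How high is the climb? One method yields a barrier of 38.9 kcal/mol in electronic energy above the minimum at the reactant end of the path at B3LYP-D3(BJ)/def2-SVP in the gas phase. A second yields a barrier of 43.0 kcal/mol in electronic energy above the minimum at the reactant end of the path at ωB97M-V/def2-TZVP//B3LYP-D3(BJ)/def2-SVP in the gas phase. The third has a barrier of 45.3 kcal/mol in electronic energy above the minimum at the reactant end of the path at M06-2X/def2-TZVP//B3LYP-D3(BJ)/def2-SVP in the gas phase. As for the height, the blind forecast of 27.0 kcal/mol for the barrier in electronic energy above the minimum at the reactant end of the path at M06-2X/def2-TZVP//B3LYP-D3(BJ)/def2-SVP in the gas phase lies 18.3 kcal/mol under the calculated value.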